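Look at the reactant `C/[C:5](=[CH:9]\O)[CH:6](C)[CH:1]=[CH2:7]` and read off what sits on the reacting atoms. C9 carries a hydroxyl group and the hydrogen H9, and it is double-bonded to C5. C5 carries a methyl group and is joined to C6. C6 carries a methyl group of its own and is joined to C1, which is double-bonded to the methylene end C7. Count round from H9 through C9, C5, C6 and C1 to C7 and you have six atoms, so the reacting atoms can make a ring of six at the transition state.

Which bonds must change? C7-H9 forms. H9-C9 breaks. C6-C5 breaks. The molecule then falls into two products, `C[C:5]#[C:9]O` and `C/[CH:6]=[CH:1]\[CH3:7]`. In the drawn structures C9-C5 rises to a triple bond, C1-C6 rises to a double bond, and C7-C1 drops to a single bond.

What would one expect from the structures alone? The forecaster reasoned that a hydrogen shift round a six-membered ring, with the pi bonds reorganizing along with it, should need one transition state and no intermediate. It thought that the fragmentation should cost a great deal of energy, because an alkyne bearing a hydroxyl group was in the forecaster's view an unfavourable product. From that cost the forecaster inferred that the transition state should look like the fragments. The forecaster argued that a vinylic hydrogen should be a poor one to hand over, and it reasoned that this would push the barrier above that of an ordinary case of this kind. The forecaster held that H9 would have to leave its strong bond to C9 before the new bond to C7 could develop.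

Now walk along the path. Two conventions come with us. For energies, unless something else is named, an energy here is an electronic energy at B3LYP-D3(BJ)/def2-SVP in the gas phase, and a barrier is counted from the minimum at the reactant end of the path. For the bonds, the bond orders are of Wiberg's kind, in the IAO basis and the charges are IAO charges.

Where do the atoms stand on the way up? Watch the carbon-carbon bond between the two methyl-bearing carbons, and the two bonds to H9: 23% into the stretch of the path in which the bonds change, the electronic energy at B3LYP-D3(BJ)/def2-SVP in the gas phase stands at 42.2 kcal/mol above the minimum at the reactant end of the path; C7-H9 is 1.80 Å long (bond order 0.07), H9-C9 is 1.09 Å long (0.85), C6-C5 is 1.86 Å long (0.81).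

How high is the top? The calculation gives a barrier of 75.2 kcal/mol in electronic energy above the minimum at the reactant end of the path at B3LYP-D3(BJ)/def2-SVP in the gas phase. Beside it stands a barrier of 81.1 kcal/mol in electronic energy above the minimum at the reactant end of the path at ωB97M-V/def2-TZVP//B3LYP-D3(BJ)/def2-SVP in the gas phase. On the height, the blind forecast of 58.0 kcal/mol for the barrier in electronic energy above the minimum at the reactant end of the path at B3LYP-D3(BJ)/def2-SVP in the gas phase came out 17.2 kcal/mol too low.

And where on the path does that top lie? The calculation says that the transition state lies at 65% of the stretch of the path in which the bonds change. On its position, the blind forecast that the transition state would be late holds: judged by how far the bond changes have come, the transition state is late.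

Next, look past the top, and ask which carbon now holds H9 and how the two fragments stand to each other: 74% into the stretch of the path in which the bonds change, the electronic energy at B3LYP-D3(BJ)/def2-SVP in the gas phase stands at 72.8 kcal/mol above the minimum at the reactant end of the path; C7-H9 is 1.17 Å long (bond order 0.76), H9-C9 is 1.67 Å long (0.16), C6-C5 is 2.35 Å long (0.18).

Do the bonds change one by one? For the two bonds to H9, the calculation finds that at the transition state, H9-C9 and C7-H9 are about equally far along. For the carbon-carbon bond, at the transition state, C6-C5 and H9-C9 are about equally far along. On the sequence, the blind forecast that H9-C9 would change before C7-H9 along the path stays open: the calculation does not settle it.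

Is there any stop along the way? On the shape of the path, the forecast that the path would run in one stage holds: the path has a single stage.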